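How high is the barrier of the step `c1ccccc1S(=O)(N1CCc2cc(ccc12)[C@H]1C[C@@H]1[N:3](CC1(CCNCC1)C)CCC[CH2:2][Br:1])=O>>O=S(c1ccccc1)(N1c2c(cc([C@H]3C[C@@H]3[N+:3]3(CC4(C)CCNCC4)[CH2:2]CCC3)cc2)CC1)=O.[Br-:1]`, and how long are N3-C2 and C2-Br1 at its transition state?

The forecaster could see the structures, the bonds that change, the level and the medium, but it could see none of the calculation's numbers. In the reactant, N3 carries three carbon substituents: a methylene group on a piperidine ring, a cyclopropyl ring, and the four-carbon chain that ends at C2, which bears Br1. The cyclopropyl ring also carries a benzene ring fused to a ring that holds the sulfonamide nitrogen. Read left to right, the step is a cyclisation in which an amine displaces bromide from its own chain. N3-C2 forms and C2-Br1 breaks. The product holds a five-membered ring around a positively charged nitrogen, beside a bromide ion.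

The forecaster reasoned that a neutral molecule must yield a cation and an anion in the gas phase, and it argued that only the attraction of the forming ion pair would offset that cost. It thought a primary C2 and a good leaving group should favour attack. The forecaster judged that closing a five-membered ring would freeze only a few rotations. It expected the cyclopropyl group to make the lone pair of N3 slightly less basic. The forecaster thought the branched neighbour on N3 would press on the nitrogen in its four-coordinate form. It assumed the large framework could stabilise the separating charge a little. It guessed a barrier from the balance of these effects. The forecaster pictured a late transition state. It expected C2-Br1 to be stretched beyond its normal length, and it expected N3-C2 to be fairly short though longer than a finished bond.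

The source of both geometries and energies is OrbMol v2, a neural network potential. In what follows, gas-phase free energy (Grimme's treatment of low modes, 298 K, 1 atm) is meant, measured from the path's first minimum. The step comes out with a 29.8 kcal/mol barrier. The blind guess of 23.0 kcal/mol for the barrier lies 6.8 kcal/mol under the calculated value. The calculation also yields an 11.4 kcal/mol reaction energy, from the first minimum to the last, the products lying together as an ion pair. The barrier comes from one starting conformer.

Now the geometry of the saddle point. The Wiberg bond orders were computed with GFN2-xTB. The calculation assigns an N3-C2 bond order of 0.35 in the transition state and a C2-Br1 bond order of 0.53. Next comes a C2-Br1 distance of 1.95 Å at the reactant end, set beside a C2-Br1 separation of 2.52 Å in the transition state. The guess of 2.55 Å for C2-Br1 is 0.03 Å longer than the calculated value. The bond to nitrogen shows an N3-C2 separation of 1.52 Å in the path's last minimum, set against an N3-C2 distance of 2.00 Å at the saddle point. The forecast of 2.05 Å for N3-C2 is 0.05 Å longer than the calculated value. The potential stands in for ωB97M-V with def2-TZVPD. The reaction energy is uphill only because nothing solvates the ions in the gas phase: in a polar solvent such a ring closure runs downhill, to the ammonium salt.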